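Bonds to break and bonds to make, by label, in `CC[C@@:4]1(c2cc(F)cc(F)c2)[CH2:2][C:5](=O)[O:8]1>>CC[C:4](c1cc(F)cc(F)c1)=[O:8].O=[C:5]=[CH2:2]`: C2-C4 and O8-C5 break, and no new bond has to be made between atoms that start apart. As drawn, from left to right, this step is a [2+2] cycloreversion of a beta-lactone to a ketene and a carbonyl compound.

The reactant, `CC[C@@:4]1(c2cc(F)cc(F)c2)[CH2:2][C:5](=O)[O:8]1`, has a four-membered ring made of C4, C2, C5 and O8. C4 is a stereocentre as drawn, and outside the ring it carries an ethyl group and a phenyl ring with a fluorine at each of its two meta positions. C2 is a methylene carbon that links C4 to C5. C5 is the carbonyl carbon of the lactone, and its doubly bonded oxygen stands outside the ring and has no label. O8 is the ring oxygen, with single bonds to C4 and C5.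

Two molecules come out of this ring. In the first, C4-O8 rises to a double bond. That gives the ketone `CC[C:4](=[O:8])c1cc(F)cc(F)c1`, with C4 as its carbonyl carbon between the ethyl group and the fluorinated phenyl ring, and C4 is no longer a stereocentre. In the second, C2-C5 rises to a double bond. That gives the ketene `[CH2:2]=[C:5]=O`, where C5 has two double bonds, one to the methylene carbon C2 and one to the unlabelled oxygen.

A barrier is counted from the reactant at its lowest located minimum; every barrier here is an electronic energy at B3LYP-D3(BJ)/def2-SVP; every structure stays as optimised in the gas phase; a solvent model changes the energy alone. The barrier of this step is 49.2 kcal/mol in a conductor-like polarizable continuum model of acetonitrile, 49.6 kcal/mol in the SMD (solvation model based on density) continuum model of acetonitrile: the change of model shifts the barrier by +0.4 kcal/mol. Among the steps counted for the class, 167 in all, the shifts centre on a median of +0.5 kcal/mol, with eight of ten inside +0.3 kcal/mol to +0.8 kcal/mol; this step is one of the counted; it lies within that span. Turning to a further step of this class, its barrier in the conductor-like model of acetonitrile plus 0.5 kcal/mol stands for the one in the SMD model of acetonitrile, plus or minus 0.3 kcal/mol (so far does the span reach from its median); the margin tells how well the one model's barrier can stand in for the other's, nothing on either model's accuracy; at 0.3 kcal/mol the margin is over half of the median's 0.5 kcal/mol: the rule says which way the barrier shifts rather than how far. Carried out on this step, the rule gives 49.2 kcal/mol plus 0.5 kcal/mol, that is 49.7 kcal/mol, while the SMD model of acetonitrile gives 49.6 kcal/mol, and that leaves 0.1 kcal/mol, inside the margin; without the 0.5 kcal/mol of the rule the gap is 0.4 kcal/mol.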